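`O=[C:11]1[C@H:3]2[C:6](c3ccccc3)=[CH:8][C@@H:2]([O:9]1)[CH:5]=[C:7]2C(F)(F)F>>O=[C:11]=[O:9].FC(F)(F)[c:7]1[cH:3][c:6](-c2ccccc2)[cH:8][cH:2][cH:5]1`

`CO[C:7]1=[CH:5][C@@H:2]2[CH:8]=[C:6](c3ccccc3)[C@H:3]1[C:11](=O)[O:9]2>>O=[C:11]=[O:9].CO[c:7]1[cH:3][c:6](-c2ccccc2)[cH:8][cH:2][cH:5]1`

The pair shown is made of two reactions of a single class: from left to right as drawn, a retro-Diels-Alder loss of carbon dioxide from the bicyclic adduct of a 2-pyrone and an alkyne each time.

The trifluoromethyl member and the methoxy member each have one bicyclic molecule on the left-hand side and two molecules on the right-hand side, one of which is carbon dioxide in both. Each left-hand molecule has a six-membered carbon ring of C2, C5, C7, C3, C6 and C8, with a bridge of C11 and O9 joining C3 to C2. Each right-hand side has C11 and O9 in the carbon dioxide and the six ring carbons in a benzene ring that bears a phenyl group on C6. Two bonds break in both reactions, C3-C11 and C2-O9, and no two atoms are bonded on the right-hand side that were unbonded on the left-hand side. O9-C11 rises to a double bond. C3-C6, C3-C7, C8-C2 and C2-C5 gain double-bond character. C6-C8 and C7-C5, drawn double on the left-hand side, are bonds of the benzene ring on the right-hand side.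

The changed group stands on C7: a trifluoromethyl group in the trifluoromethyl member, a methoxy group in the methoxy member. On the left-hand side, C7 is an end of neither breaking bond; it is next to C3, an end of C3-C11, and C5 lies between it and C2, an end of C2-O9. On the right-hand side, the group stands on the benzene ring, on C7 between C3 and C5.

The four numbers rest on the structures optimised at B3LYP-D3(BJ)/def2-SVP, on which the harmonic frequencies are computed at the same level; the level B3LYP-D3(BJ)/def2-SVP and the gas phase are common to the four reaction energies; which member has the lower, that is the more negative, reaction energy is said only for differences above 1.0 kcal/mol; one definition serves both members: right-hand side less left-hand side, taken between the separate, relaxed molecules of the two sides; in the free energies the temperature is 298.15 K and each molecule is an ideal gas at 1 atm; two product molecules have more free motion than the one reactant had, and only the free energy counts that gain of entropy.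

In electronic energy, -46.6 kcal/mol is computed as the reaction energy of the trifluoromethyl member, -44.0 kcal/mol as that of the methoxy member; the two differ by 2.6 kcal/mol, with the trifluoromethyl member the lower.

The trifluoromethyl member's reaction energy in free energy amounts to -60.4 kcal/mol, the methoxy member's to -57.5 kcal/mol: the trifluoromethyl member is lower in reaction energy by 2.9 kcal/mol.

Run the methoxy member's reaction forwards and the trifluoromethyl member's backwards, on paper: the energy of that exchange is the methoxy member's reaction energy less the trifluoromethyl member's.

On going from electronic energy to free energy the reaction energy of the trifluoromethyl member shifts by -13.8 kcal/mol, the one of the methoxy member by -13.5 kcal/mol; that takes the difference from +2.6 kcal/mol to +2.9 kcal/mol: a change of 0.3 kcal/mol.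

In this class, where 326 pairs of 245 reactions are counted, 0.4 kcal/mol is the median size of a difference's change, 13.4 kcal/mol that of a reaction energy's shift; in eight pairs out of ten the change is 0.8 kcal/mol or less; a lower member is named in electronic energy in 247 pairs; in free energy that member stays lower in 213, gives way in none, and the call is too close in 34; that count includes this pair.

Given a further pair from this class, take the difference in free energy to be its value in electronic energy: within 0.8 kcal/mol of that value eight times out of ten; the lower member stays the lower in 213 of 247 pairs that can be ranked; the 0.4 kcal/mol of a difference compares with 13.4 kcal/mol for a reaction energy on its own: at least double; agreement between the two settings is counted; the accuracy of the harmonic treatment is a separate matter.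

Carried over unchanged, this pair's difference would be off by 0.3 kcal/mol, within the 0.8 kcal/mol allowed; in electronic energy as in free energy, the lower reaction energy belongs to the trifluoromethyl member.

How often such an estimate holds was counted on some computed cases of the class; for further cases it may hold less often.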